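`[H]/N=N\[C:1](=O)[NH:8][CH3:5]`

C1-H5 has to form, C5-H5 has to break and N8-C1 has to break, in this reaction: `[H]/N=N\[C:1](=O)[NH:8][CH3:5]>>[NH:8]=[CH2:5].[H]/N=N\[CH:1]=O`. In this step a carbon-hydrogen bond forms, a carbon-hydrogen bond breaks, a carbon-nitrogen bond breaks and a carbon-nitrogen single bond becomes a double bond; the steps of its class, steps that start from one molecule, taken from two public data sets and computed anew, all share this pattern of bonds between the same elements. In the steps of one class the same bonds change and the same ones share an atom; the members have at most 10 non-hydrogen atoms.

What is the starting molecule? It is one open chain, an amide of a diazene carboxylic acid. Its carbonyl carbon C1 carries a doubly bonded oxygen, a nitrogen of the diazene unit and N8, and it bears no hydrogen as drawn. The second diazene nitrogen bears a hydrogen. N8 carries one hydrogen and is joined to C5 by a single bond. C5 is a methyl carbon, and H5 is one of its three hydrogens. No atom carries a formal charge in any of the three structures.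

Which atoms take part? The reacting atoms are C1, H5, C5 and N8, and at the saddle point they form a ring of four atoms.

What changes among them? C5-H5 breaks and C1-H5 forms. N8-C1 breaks in the same step, and the chain is cut between the carbonyl carbon and N8. C5-N8 rises to a double bond.

What results? One molecule gives two: methanimine, in which C5 bears two hydrogens and N8 one, and formyl diazene, with the former H5 on C1 as its aldehyde hydrogen.

The two barriers are taken from the minimum at the reactant end of the path; one level serves throughout, B3LYP-D3(BJ)/def2-SVP in the gas phase, for geometries and harmonic frequencies too; in this class one molecule passes through the saddle point. A barrier with zero-point energy is the electronic barrier plus the change in the energy that vibrations retain at absolute zero. This step's barrier is 96.3 kcal/mol in electronic energy and 92.0 kcal/mol with zero-point energy: a correction of -4.3 kcal/mol. Among 83 steps of this class the correction runs from -5.1 kcal/mol to -3.6 kcal/mol in four cases of five, with -4.1 kcal/mol as its median; the step told here lies inside that range. With only the electronic barrier of a further step in hand: take off 4.1 kcal/mol, keep 1.0 kcal/mol as margin; at least four of five counted steps lay inside. Tried on this step: 96.3 kcal/mol with 4.1 kcal/mol taken off comes to 92.2 kcal/mol; the calculation gives 92.0 kcal/mol: 0.2 kcal/mol off, inside the margin.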